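I look at `O=C(C(F)(F)F)/[CH:1]=[CH:8]/[CH2:7][SiH3:6]>>O=C(C(F)(F)F)[C@@H:1]([CH:8]=[CH2:7])[SiH3:6]`. Si6-C7 has to break and Si6-C1 has to form. The step drawn here, read from left to right, is a 1,3-silyl shift of an allylsilane. The silicon carries three hydrogens and has to travel along the three-carbon chain C7, C8, C1. C7 is a methylene carbon at the start. C1 bears the carbonyl group, and that group bears the trifluoromethyl group. The drawing also moves the double bond: C8-C1 drops to a single bond and C7-C8 rises to a double bond.

That leaves me with open questions. Where does the silicon stand between C7 and C1 at the saddle point? Which of Si6-C7 and Si6-C1 has come further? Where does the charge go? How high is the climb?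

I take the distances now. I start with the bond that breaks, at an Si6-C7 distance of 1.91 Å at the reactant end of the path. The saddle point has Si6-C1 at 2.36 Å and Si6-C7 at 2.49 Å at the transition state. There the carbonyl group is s-cis to the reacting C8-C1 double bond. The new bond ends with an Si6-C1 distance of 1.94 Å at the product end of the path.

Distances alone leave the progress open, so I turn to bond orders. For these, the charges are IAO charges and the bond orders are of Wiberg's kind, in the IAO basis, at B3LYP-D3(BJ)/def2-SVP. The saddle point has a bond order of 0.22 for Si6-C1 at the transition state and a bond order of 0.19 for Si6-C7. In terms of progress, Si6-C1 stands at 25% of its change in bond order, and Si6-C7 stands at 81% of its change in bond order. Along the path Si6-C1 lags behind Si6-C7. Along the path the bonds change in one stage. On average the two forming and breaking bonds stand at 53% of their change in bond order at the transition state. The transition state is central.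

Now the charge on the three atoms that matter. The carbon being left has -0.51 e on C7 at the reactant end of the path, against -0.33 e on C7 at the transition state. The carbon being reached has -0.23 e on C1 at the reactant end of the path, against -0.34 e on C1 at the transition state. The travelling silicon has 0.64 e on Si6 at the reactant end of the path, against 0.75 e on Si6 at the transition state.

I am ready for the climb. The level is ωB97M-V/def2-TZVP//B3LYP-D3(BJ)/def2-SVP in the gas phase and the energies are given in electronic energy, unless something else is named; a barrier is counted from the minimum at the reactant end of the path. The calculation gives a 40.1 kcal/mol barrier in electronic energy above the minimum at the reactant end of the path at ωB97M-V/def2-TZVP//B3LYP-D3(BJ)/def2-SVP in the gas phase. Where does the step end? It ends with a reaction energy of 4.0 kcal/mol in electronic energy between the minima at the two ends of the path at ωB97M-V/def2-TZVP//B3LYP-D3(BJ)/def2-SVP in the gas phase.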